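`COC(=O)[C:8]1=[C:4](c2cc(F)cc(F)c2)[CH2:7][C:1](=O)[O:9][CH2:6]1`

Two bonds have to be broken in this step: C7-C1 breaks and C6-O9 breaks. Three bonds have to be made up to double bonds: C7-C4 rises to a double bond, C8-C6 rises to a double bond and O9-C1 rises to a double bond. The fourth change runs the other way, as C4-C8 drops to a single bond. The whole step, with its labels, is `COC(=O)[C:8]1=[C:4](c2cc(F)cc(F)c2)[CH2:7][C:1](=O)[O:9][CH2:6]1>>COC(=O)[C:8]([C:4](c1cc(F)cc(F)c1)=[CH2:7])=[CH2:6].O=[C:1]=[O:9]`.

The reactant, `COC(=O)[C:8]1=[C:4](c2cc(F)cc(F)c2)[CH2:7][C:1](=O)[O:9][CH2:6]1`, is a six-membered ring of five carbon atoms and one oxygen atom. Going round it, the ring runs C8, C4, C7, C1, O9, C6 and back to C8. C8 and C4 are the two alkene carbons of the ring. C7 is a methylene carbon between C4 and the carbonyl carbon C1. C1 carries its carbonyl oxygen outside the ring and is joined to the ring oxygen O9. C6 is a second methylene carbon, between O9 and C8.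

Two groups sit on the ring, both on the alkene carbons. C8 bears a methyl ester group, and C4 bears an aryl ring with a fluorine atom at each of its meta positions. C7 and C6, the two carbons that give up their bonds to the departing atoms, carry only hydrogen.

Two molecules come out of the step. C1, with its carbonyl oxygen and O9, leaves as carbon dioxide, `O=C=O`. The four carbons C6, C8, C4 and C7 remain as an open chain, the diene `[CH2:6]=[C:8]([C:4](=[CH2:7])c1cc(F)cc(F)c1)C(=O)OC`. C6 and C7 are its two methylene ends, and C8 and C4 are its two inner carbons. The methyl ester group stays on C8 and the aryl ring stays on C4, so each substituent ends up on an inner carbon of the diene.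

38 reactions that we have computed ourselves make up a card of this reaction's class: each, as drawn, a retro-hetero-Diels-Alder loss of carbon dioxide from a 3,6-dihydro-2-pyranone to a diene, each with a path that joins its two ends; all of them start from a 3,6-dihydro-2-pyranone with groups at positions 4 and 5, and have an aryl or hetaryl group as their varied group. A barrier counts from the minimum at the reactant end of the path; all energies are electronic, at ωB97M-V/def2-TZVP//B3LYP-D3(BJ)/def2-SVP in the gas phase. Eight of ten barriers of the card lie between 43.0 kcal/mol and 48.5 kcal/mol; the median is 44.5 kcal/mol. With each member left out in turn, the median of the others misses its barrier by 1.7 kcal/mol on the mean and comes within two kcal/mol for 71% of them. Made without this reaction, the estimate is 44.6 kcal/mol. Computed for this reaction itself, the barrier is 44.4 kcal/mol. Against the card's middle eight tenths this barrier lies inside the span. At 0.2 kcal/mol too high, the estimate's miss is smaller than the card's mean error of 1.7 kcal/mol. At the saddle point, C7-C1 measures 1.70 Å to 1.78 Å in eight of ten of the card's reactions, 1.75 Å by the card's estimate and 1.78 Å in the calculation; C6-O9 measures 2.17 Å to 2.25 Å in eight of ten of the card's reactions, 2.22 Å by the card's estimate and 2.20 Å in the calculation. As judged by how far its bonds have changed, the saddle point is central.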